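Start with what the drawing shows. The reactant `[H]/N=[C:2]([C:4](=C)C)/[CH:3]=[CH:1]/N` is a short chain: C2 is the imine carbon, C3 the carbon next to it, and C1 the chain end that carries the amino group. C2 also carries the isopropenyl group, attached through C4, which bears a methyl group and a methylene end. In the product `C=[C:4](C)[CH:1](N)[CH:3]=[C:2]=N` the isopropenyl group sits on C1 beside the amino group. On the way C4-C1 forms and C2-C4 breaks. C2-C3 rises to a double bond and C3-C1 drops to a single bond. The reacting atoms C1, C3, C2 and C4 make up a ring of four atoms at the transition state.

What would one expect from the structures alone? The forecaster pictured the step as a shift of a carbon group from one end of a three-atom chain to the other. It reasoned that the lone pair of the amino group would push electron density along the chain. The forecaster thought that C4 could keep partial bonds to both chain ends in a bridged arrangement. The forecaster argued that such a migration should be awkward in geometry and poor in orbital terms, and that the product should offer no thermodynamic help, so it expected a costly climb. The forecaster reasoned that the two bonds to C4 should change in concert, since the migrating group would stay partly attached at both ends. The forecaster judged that the reaction should be roughly thermoneutral or somewhat unfavourable, and it expected a transition state in the middle of the path. The forecaster expected one continuous stage with no plateau.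

Now to the computed path, with two conventions set down at the start: energies are given in electronic energy at B3LYP-D3(BJ)/def2-SVP in the gas phase, unless something else is named, and a barrier is counted from the minimum at the reactant end of the path. For the bonds, the bond orders are of Wiberg's kind, in the IAO basis.

The place to look on the reactant side is C4, and how it stands between its old partner C2 and its new partner C1. There, 26% into the stretch of the path in which the bonds change, the electronic energy at B3LYP-D3(BJ)/def2-SVP in the gas phase stands at 62.6 kcal/mol above the minimum at the reactant end of the path; C4-C1 is 2.12 Å long (bond order 0.19), C2-C4 is 1.73 Å long (0.79).

Where does the top of the path lie? In the calculation the transition state comes at 48% of the stretch of the path in which the bonds change. On that location, the blind forecast that the transition state would be central holds: judged by how far the bond changes have come, the transition state is central.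

How high is the top? The path's own level yields a barrier of 74.5 kcal/mol in electronic energy above the minimum at the reactant end of the path at B3LYP-D3(BJ)/def2-SVP in the gas phase. A single-point energy on the same geometry puts beside it a barrier of 78.2 kcal/mol in electronic energy above the minimum at the reactant end of the path at ωB97M-V/def2-TZVP//B3LYP-D3(BJ)/def2-SVP in the gas phase. Regarding the height, the blind forecast of 44.0 kcal/mol for the barrier in electronic energy above the minimum at the reactant end of the path at B3LYP-D3(BJ)/def2-SVP in the gas phase was 30.5 kcal/mol too low.

What about the sequence of the two bonds at C4? The blind forecast that the two bonds would change together along the path is left without a verdict here.

Next, look again at C4 close to the product end of the stretch, with its contacts to C1 and C2. At this place, 97% into the stretch of the path in which the bonds change, the electronic energy at B3LYP-D3(BJ)/def2-SVP in the gas phase stands at 37.9 kcal/mol above the minimum at the reactant end of the path; C4-C1 is 1.65 Å long (bond order 0.91), C2-C4 is 2.33 Å long (0.05).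

As for the overall form of the path, the blind forecast that the path would run in one stage holds: the path runs in one stage.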